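The question is how high the barrier of this step is, given that one saddle point can be quoted as several different numbers. On the left of `O=c1o[cH:6][cH:8][cH:5][cH:1]1.C[C:4](c1ccccc1)=[CH2:7]>>C[C@@:4]1(c2ccccc2)[C@H:1]2C(=O)O[C@H:6]([CH:8]=[CH:5]2)[CH2:7]1`, C1 stands next to the ring carbonyl carbon and C6 next to the ring oxygen, while C4 carries a methyl group and a phenyl group and C7 is a methylene end. The step drawn here, read from left to right, is a Diels-Alder reaction of a 2-pyrone with an alkene. Two bonds form, C1-C4 and C6-C7. C4-C7, C1-C5 and C6-C8 drop to single bonds, and C5-C8 rises to a double bond.

Two questions are open. How high does the saddle point stand above the separated molecules? How far does that number move from one kind of energy to the next?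

The answer starts from the bare electronic energy. Unless the sentence names something else, read every energy as electronic energy at ωB97M-V/def2-TZVP on geometries from B3LYP-D3(BJ)/def2-SVP in the gas phase and every barrier as measured from the separated molecules. The calculation gives this step a barrier that comes to 19.7 kcal/mol in electronic energy above the separated molecules at ωB97M-V/def2-TZVP//B3LYP-D3(BJ)/def2-SVP in the gas phase. Zero-point energy is the first term to enter, and the step then has a barrier that comes to 21.1 kcal/mol in electronic energy with zero-point energy above the separated molecules at ωB97M-V/def2-TZVP//B3LYP-D3(BJ)/def2-SVP in the gas phase. Next in line, enthalpy brings a barrier that comes to 20.5 kcal/mol in enthalpy above the separated molecules at ωB97M-V/def2-TZVP//B3LYP-D3(BJ)/def2-SVP in the gas phase. Free energy comes after that, and the saddle point now carries a barrier that comes to 34.8 kcal/mol in free energy (harmonic, 1 atm) above the separated molecules at ωB97M-V/def2-TZVP//B3LYP-D3(BJ)/def2-SVP in the gas phase. Set beside the bare electronic value, the barrier, counted from the separated molecules, rises by 15.1 kcal/mol when free energy (harmonic, 1 atm) takes the place of electronic energy at B3LYP-D3(BJ)/def2-SVP in the gas phase. The low modes can be treated after Grimme, which gives a barrier that comes to 35.3 kcal/mol in free energy (low modes after Grimme, 1 atm) above the separated molecules at ωB97M-V/def2-TZVP//B3LYP-D3(BJ)/def2-SVP in the gas phase.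

The standard state of a free energy for dissolved molecules is the fixed concentration at which each species is taken to stand when that free energy is quoted. Changing to that reference, the harmonic treatment gives a barrier that comes to 32.9 kcal/mol in free energy (harmonic, 1 M) above the separated molecules at ωB97M-V/def2-TZVP//B3LYP-D3(BJ)/def2-SVP in the gas phase. With low modes after Grimme, the same reference yields a barrier that comes to 33.4 kcal/mol in free energy (low modes after Grimme, 1 M) above the separated molecules at ωB97M-V/def2-TZVP//B3LYP-D3(BJ)/def2-SVP in the gas phase.

Where does the step lead? The path ends with a reaction energy that comes to -18.6 kcal/mol in electronic energy between the minima at the two ends of the path at ωB97M-V/def2-TZVP//B3LYP-D3(BJ)/def2-SVP in the gas phase. The second value is a reaction energy that comes to -10.2 kcal/mol in electronic energy between the minima at the two ends of the path at B3LYP-D3(BJ)/def2-SVP in the gas phase.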